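Two bonds have to be made in `CC(C)/[CH:2]=[S+:9]/[O-:7].C[C:8](C(F)(F)F)=[CH2:6]>>CC(C)[C@@H:2]1[S:9][O:7][C@@:8](C)(C(F)(F)F)[CH2:6]1`: C2-C6 and O7-C8. No bond breaks outright, but C2-S9 drops to a single bond and C6-C8 drops to a single bond.

Take the sulfine `CC(C)/[CH:2]=[S+:9]/[O-:7]` atom by atom. C2 carries the isopropyl group and one hydrogen, and it is doubly bonded to S9. S9 bears the formal positive charge and is joined to O7, which bears the formal negative charge. In the alkene `[CH2:6]=[C:8](C)C(F)(F)F`, C6 is a methylene end, and C8 carries a methyl group and the trifluoromethyl group. Read the new links off the drawing: C2 goes to C6, O7 goes to C8, and S9 stays between C2 and O7. The drawn product holds a ring of five atoms: one sulfur, one oxygen and three carbons.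

The step drawn here, read from left to right, is a 1,3-dipolar cycloaddition of a sulfine (a thiocarbonyl oxide) to an alkene.

A name is only a name, and the atoms still have to be checked. Energies need a convention: barriers are counted from the complex of the two partners; unless something else is named they are given in electronic energy, in the gas phase, at B3LYP-D3(BJ)/def2-SVP. For the bonds, the charges are IAO charges and the bond orders are of Wiberg's kind, in the IAO basis.

What separates C2 from C6, and O7 from C8, on the climb? In the calculation, 26% into the stretch of the path in which the bonds change, the electronic energy at B3LYP-D3(BJ)/def2-SVP in the gas phase stands at 12.3 kcal/mol above the complex of the two partners; C2-C6 is 2.43 Å long (bond order 0.16), O7-C8 is 2.45 Å long (0.11).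

Where, then, does the transition state lie? The transition state lies at 45% of the stretch of the path in which the bonds change. Is that early or late, going by the bonds? Judged by how far the bond changes have come, the transition state is early. And how high does the transition state stand? The calculation gives a barrier in electronic energy above the complex of the two partners at B3LYP-D3(BJ)/def2-SVP in the gas phase that comes to 15.2 kcal/mol. Beside it stands a barrier in electronic energy above the complex of the two partners at ωB97M-V/def2-TZVP//B3LYP-D3(BJ)/def2-SVP in the gas phase that comes to 22.7 kcal/mol.

Is there a resting place on the way, an intermediate between the two minima? The path has a single stage.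

Do C2-C6 and O7-C8 change together, or one after the other? C2-C6 is half changed at 51% of the stretch of the path in which the bonds change, and O7-C8 is half changed at 62% of that stretch.

What lengths do C2-C6 and O7-C8 reach further along? 99% into the stretch of the path in which the bonds change, the electronic energy at B3LYP-D3(BJ)/def2-SVP in the gas phase stands at 25.2 kcal/mol below the complex of the two partners; C2-C6 is 1.59 Å long (bond order 0.98), O7-C8 is 1.60 Å long (0.86). The point at 99% of that stretch is not the path's end: its energy stands 11.7 kcal/mol above the minimum at the product end of the path. The whole step carries a reaction energy of -36.9 kcal/mol in electronic energy between the minima at the two ends of the path at B3LYP-D3(BJ)/def2-SVP in the gas phase. A basis as small as def2-SVP describes oxidised sulfur poorly. This step's reaction energy is better taken from ωB97M-V/def2-TZVP, which on the same geometries gives -31.6 kcal/mol.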